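The step to follow is `COC(=O)[C:4]([C:1](C[Si](C)(C)C)=[CH2:9])=[N+:8]=[N-:7]>>COC(=O)[C:4]1=[C:1](C[Si](C)(C)C)[CH2:9][N:7]=[N:8]1`. C4 carries the ester group and, through a double bond, the diazo group, whose nitrogen N8 is attached to C4 and whose nitrogen N7 stands at the open end. As drawn, N8 bears the formal positive charge and N7 the formal negative charge. C1, the direct neighbour of C4, carries the trimethylsilylmethyl group and is doubly bonded to the methylene carbon C9. The atoms C9, C1, C4, N8 and N7 thus form an open chain of five, with a methylene carbon at one end and a negatively charged nitrogen at the other. The ester group and the trimethylsilylmethyl group hang on the two inner carbons of this chain, and neither group is among the atoms joined in the step. The step drawn here, read from left to right, is a 1,5-electrocyclisation of a vinyldiazo compound to a 3H-pyrazole. The drawn product gives the bookkeeping. C9-N7 forms, and it is the one new bond in the drawing. C9-C1 drops to a single bond. C1-C4 rises to a double bond, and C4-N8 drops to a single bond. The formal charges of the left-hand structure are gone on the right. C9 keeps its two hydrogens, no atom enters or leaves, and reactant and product are isomers. The ring of the product has five members, two of them nitrogen atoms, and the ester group and the trimethylsilylmethyl group stay on neighbouring ring carbons. By bond order is meant the Wiberg bond order in the IAO basis, by charge the IAO charge. Several things stay open at this point. Where on the path does the transition state lie? How far has C9-N7 come there, and how long is that distance? How high is the barrier, and does the path run through one stage or more? Where does the energy of the product end stand against that of the reactant end? The level is B3LYP-D3(BJ)/def2-SVP in the gas phase and the energies are given in electronic energy, unless something else is named; a barrier is counted from the minimum at the reactant end of the path. Along the computed climb, the pair to watch is C9 and N7, the two ends of the chain: at 26% of the stretch of the path in which the bonds change the electronic energy at B3LYP-D3(BJ)/def2-SVP in the gas phase is 20.9 kcal/mol above the minimum at the reactant end of the path, with C9-N7 at 2.35 Å (bond order 0.25). The next place to look is the top of the climb. The transition state lies at 43% of the stretch of the path in which the bonds change. Judged by how far the bond changes have come, the transition state is early. The path has a single stage. In the calculation, this saddle point carries a barrier in electronic energy above the minimum at the reactant end of the path at B3LYP-D3(BJ)/def2-SVP in the gas phase that comes to 23.3 kcal/mol. Beside it stands a barrier in electronic energy above the minimum at the reactant end of the path at ωB97M-V/def2-TZVP//B3LYP-D3(BJ)/def2-SVP in the gas phase that comes to 25.1 kcal/mol. Where along the stretch does C9-N7 reach the middle of its change? C9-N7 reaches half of its change at 50% of the stretch of the path in which the bonds change. The place to look at next is again the pair C9 and N7: at 50% of the stretch of the path in which the bonds change the electronic energy at B3LYP-D3(BJ)/def2-SVP in the gas phase is 22.8 kcal/mol above the minimum at the reactant end of the path, with C9-N7 at 2.11 Å (bond order 0.53). At 50% of that stretch the path is not yet at its end: the energy there lies 29.7 kcal/mol above the minimum at the product end of the path. The computed step has a reaction energy in electronic energy between the minima at the two ends of the path at B3LYP-D3(BJ)/def2-SVP in the gas phase that comes to -6.9 kcal/mol.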